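Start with the groups at the reacting atoms, and read them off this drawing: `[CH:8]#[N+:5][O-:9].CCS(=O)(=O)[C:7]#[N:3]>>CCS(=O)(=O)[c:7]1[o:9][n:5][cH:8][n:3]1`. As drawn, from left to right, this step is a 1,3-dipolar cycloaddition of a nitrile oxide to a cyano group. What do you see among the reactants? One molecule is the nitrile oxide, a chain of three atoms: C8, N5 and O9. C8 carries one hydrogen, N5 bears the formal positive charge, and O9 bears the formal negative charge. And the other molecule? It is a sulfone: sulfur holds two oxygens and an ethyl group, and its remaining bond runs to C7, the carbon of the cyano group. The far end of that group is N3, which carries no substituent. Which bonds are new in the product? Two bonds form: C8-N3 joins the carbon end of the nitrile oxide to the cyano nitrogen, and O9-C7 joins its oxygen end to the cyano carbon. What becomes of the triple bonds? C8-N5 and N3-C7 are drawn triple among the reactants and as ring bonds in the product, where O9, N5, C8, N3 and C7 make a ring of five atoms. Every structure stays as optimised in the gas phase; a solvent model changes the energy alone; each barrier stands above the separated molecules; every barrier here is an electronic energy at B3LYP-D3(BJ)/def2-SVP. For this step the calculation gives a barrier of 7.5 kcal/mol in the gas phase and of 9.4 kcal/mol in a conductor-like polarizable continuum model of toluene: a change of +1.9 kcal/mol. With 66 steps of this class counted, the shifts centre on a median of +2.0 kcal/mol, with eight of ten inside +1.4 kcal/mol to +2.7 kcal/mol; this step, itself counted, lies within that span. Should a further step of the class come up, the class's rule gives that step's barrier in the conductor-like model of toluene as the one in the gas phase plus 2.0 kcal/mol; the margin that goes with the estimate is 0.7 kcal/mol, the span's greatest distance from the median; the margin takes up the spread of the shift: how near a continuum model comes to a real solvent is another matter. For the step at hand, 7.5 kcal/mol plus 2.0 kcal/mol gives 9.5 kcal/mol; computed in the conductor-like model of toluene, the barrier is 9.4 kcal/mol, and that leaves 0.1 kcal/mol, inside the margin; with nothing added the gap would be 1.9 kcal/mol.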